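`C[C:5](=[O:2])[O:6][C@@H:7](C(=O)C(F)(F)F)[CH3:8]>>C[C:5]([OH:2])=[O:6].O=C(C(F)(F)F)[CH:7]=[CH2:8]`

`COC(=O)c1ccc([C@H:7]([CH3:8])[O:6][C:5](C)=[O:2])cc1>>COC(=O)c1ccc([CH:7]=[CH2:8])cc1.C[C:5](=[O:6])[OH:2]`

Read from left to right, both reactions drawn here are of one class: each is an ester pyrolysis (syn elimination of an acid from a carboxylic or carbonic ester).

Both reactants are acetate esters with the same reacting atoms under the same labels: the acetyl carbon C5 carries the carbonyl oxygen O2 and the ester oxygen O6, O6 is bonded to C7, and C7 bears one hydrogen, the methyl carbon C8 and the group that varies. H8 is one of the hydrogens on C8. In both reactions the H8-O2 bond forms, the H8-C8 bond breaks and the C7-O6 bond breaks. The C8-C7 bond rises to a double bond, the O6-C5 bond rises to a double bond, and the C5-O2 bond drops to a single bond. At the transition state, H8, O2, C5, O6, C7 and C8 form a ring of six atoms. The one group that is changed sits directly on C7, an atom that loses its bond to O6. In the trifluoroacetyl member, C7 is bonded to the carbonyl carbon of a ketone whose other substituent is a trifluoromethyl group. In the 4-(methoxycarbonyl)phenyl member, C7 is bonded to a benzene ring, and a methyl ester group stands on the ring carbon para to that attachment. Each reaction gives acetic acid, with the former H8 on O2. The second product of the trifluoroacetyl member is a vinyl ketone that keeps the trifluoromethyl group; that of the 4-(methoxycarbonyl)phenyl member is a styrene with the methyl ester group para to the vinyl group.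

A gap is called only where it is larger than 1.0 kcal/mol; the geometries come from B3LYP-D3(BJ)/def2-SVP for both kinds of energy, the harmonic frequencies from the same level; a barrier means, for both members, the height above the reactant at its lowest located minimum; every barrier below is computed at B3LYP-D3(BJ)/def2-SVP in the gas phase; zero-point-corrected means that the zero-point energy of the harmonic vibrations is added to the electronic energy. In electronic energy, the trifluoroacetyl member has a barrier of 47.1 kcal/mol and the 4-(methoxycarbonyl)phenyl member one of 43.9 kcal/mol; the gap is 3.2 kcal/mol, and the lower barrier is the 4-(methoxycarbonyl)phenyl member's. The trifluoroacetyl member's barrier stands at 43.0 kcal/mol and the 4-(methoxycarbonyl)phenyl member's at 39.5 kcal/mol in the zero-point-corrected energy; between the two lies a gap of 3.5 kcal/mol, the 4-(methoxycarbonyl)phenyl member being the lower. The barriers move by -4.1 kcal/mol for the trifluoroacetyl member and by -4.4 kcal/mol for the 4-(methoxycarbonyl)phenyl member between electronic energy and the zero-point-corrected energy: the gap (the 4-(methoxycarbonyl)phenyl member's barrier less the trifluoroacetyl member's) goes from -3.2 kcal/mol to -3.5 kcal/mol and so moves by 0.3 kcal/mol. Over 157 counted pairs, made of 169 reactions of this class, 4.6 kcal/mol is the median size of a barrier's move and 0.2 kcal/mol that of a gap's; eight of ten gaps move by 0.4 kcal/mol or less; the order that is called in electronic energy, in 105 pairs, stands in the zero-point-corrected energy in 102, is turned round in none and is too close to call in 3; this pair is among those counted. Where a further pair of the class comes in, the gap in electronic energy carries over to the zero-point-corrected energy as it is, within 0.4 kcal/mol in eight cases of ten; a barrier by itself moves by 4.6 kcal/mol in the median, at least twice as far as a gap (0.2 kcal/mol); these numbers leave aside how near the harmonic treatment comes to the truth. For this pair the gap's move is 0.3 kcal/mol: within the 0.4 kcal/mol that covers eight cases of ten; the order of the two holds, with the 4-(methoxycarbonyl)phenyl member the lower in electronic energy as in the zero-point-corrected energy.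

How often such an estimate holds was counted on some computed cases of the class; for further cases it may hold less often.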